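The bonds that have to be made and broken lie between the labelled atoms of this reaction: `CC(C)C[C:8]([C:2](C)=[O:4])=[C:9]=[O:5].C[CH:6]=[O:3]>>CC(C)C[C:8]1=[C:2](C)[O:4][C@@H:6](C)[O:3][C:9]1=[O:5]`.

The step drawn here, read from left to right, is a [4+2] cycloaddition of an alpha-oxoketene with a carbonyl compound to a 1,3-dioxin-4-one.

What are the two molecules? The one on the left is built around C8. That carbon bears an isobutyl group, is doubly bonded to C9 and singly bonded to C2. C9 carries nothing beyond C8 and its doubly bonded oxygen, O5. C2 bears a methyl group and a doubly bonded oxygen, O4. One carbon, C8, thus holds both a ketene end and a ketone end. The other molecule is acetaldehyde: C6 bears a methyl group and a hydrogen and is doubly bonded to O3.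

Which new bonds join the two? Two bonds form, both between the molecules. O4-C6 joins the ketone oxygen to the aldehyde carbon. C9-O3 joins the ketene carbon to the aldehyde oxygen. As drawn, no bond breaks outright.

What happens to the bonds already there? O4-C2 drops to a single bond. C2-C8 rises to a double bond. C8-C9 drops to a single bond. C6-O3 drops to a single bond.

What is new in the product? It has a ring of six atoms, running C8, C2, O4, C6, O3, C9 and back to C8, with its one carbon-carbon double bond in the ring between C2 and C8. C6 is now a stereocentre, bearing its methyl group, its hydrogen and two ring oxygens. C9 is now a carbonyl carbon with O5 outside the ring and O3 within it.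

B3LYP-D3(BJ)/def2-SVP, gas phase, for energies, geometries and harmonic frequencies alike; in this class two molecules meet at the saddle point, and both barriers count from the separated molecules.

Vibrations keep half a quantum each even at absolute zero: the zero-point energy; its change on the way to the saddle point goes into the barrier.

The barrier goes from 3.1 kcal/mol in electronic energy to 4.9 kcal/mol with zero-point energy: by +1.8 kcal/mol.

In the 66 reactions counted for this class the median correction is +1.8 kcal/mol, four in five from +1.4 kcal/mol to +2.2 kcal/mol.

What to try on a further reaction of the class: add 1.8 kcal/mol, allow a margin of 0.4 kcal/mol; at least four cases in five stayed inside that.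

Here: 4.9 kcal/mol by the sum, 4.9 kcal/mol by the calculation: 0.0 kcal/mol apart, inside the margin.

How often such an estimate holds was counted on some computed cases of the class; for further cases it may hold less often.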